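Two bonds have to form and one has to break in `C/[N:7]=[CH:5]\C.N#[C:1][NH:9]N>>C[N:7]([C:1]#N)[CH:5](C)[NH:9]N`. C5-N9 forms and N7-C1 forms; N9-C1 breaks; C5-N7 drops to a single bond. The imine `C/[CH:5]=[N:7]\C` has a double bond between C5 and N7, with a methyl group and a hydrogen on C5 and a methyl group on N7. The other molecule, `N#[C:1][NH:9]N`, has the cyano carbon C1 bonded to N9, and N9 holds a hydrogen and an amino group. In the product `C[CH:5]([NH:9]N)[N:7](C)[C:1]#N` the cyano group stands on N7 and the nitrogen chain stands on C5.

Counting neighbours makes the change plain. C5 goes from three neighbours to four, with N9 as the new one. N7 goes from two neighbours to three, with C1 as the new one. N9 keeps three neighbours, exchanging C1 for C5, and C1 keeps two, exchanging N9 for N7. The hydrogens on N9 and C5 stay where they are, the amino group stays on N9, and the triple bond of the cyano group is drawn on both sides. The cyano group therefore moves from one nitrogen to the other, and the remaining nitrogen fragment adds to C5. All the changing bonds lie among C5, N7, C1 and N9, and at the transition state these reacting atoms form a ring of four atoms.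

Energies and bond orders are needed to follow this ring along the path. Unless something else is named, an energy here is an electronic energy at B3LYP-D3(BJ)/def2-SVP in the gas phase, and a barrier is counted from the complex of the two partners. Bond orders are Wiberg bond orders in the IAO basis. Along the path the bonds change in one stage.

Where does the transition state lie on the path? The transition state comes at 47% of the stretch of the path in which the bonds change. Judged by how far the bond changes have come, the transition state is central. The bonds to look at there are C5-N9, N7-C1 and N9-C1. 47% into the stretch of the path in which the bonds change, the electronic energy at B3LYP-D3(BJ)/def2-SVP in the gas phase stands at 53.1 kcal/mol above the complex of the two partners; C5-N9 is 2.00 Å long (bond order 0.46), N7-C1 is 1.57 Å long (0.73), N9-C1 is 1.53 Å long (0.79).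

How high is this barrier? The climb comes out as a 53.1 kcal/mol barrier in electronic energy above the complex of the two partners at B3LYP-D3(BJ)/def2-SVP in the gas phase; a further calculation gives a 55.9 kcal/mol barrier in electronic energy above the complex of the two partners at ωB97M-V/def2-TZVP//B3LYP-D3(BJ)/def2-SVP in the gas phase.

The bond to look at further on is N9-C1, beside C5-N9 and N7-C1. 99% into the stretch of the path in which the bonds change, the electronic energy at B3LYP-D3(BJ)/def2-SVP in the gas phase stands at 15.5 kcal/mol above the complex of the two partners; C5-N9 is 1.45 Å long (bond order 1.01), N7-C1 is 1.36 Å long (1.13), N9-C1 is 2.14 Å long (0.11). At 99% of that stretch the path is not yet at its end: the energy there lies 25.5 kcal/mol above the minimum at the product end of the path. The calculation gives a reaction energy of -10.0 kcal/mol in electronic energy between the minima at the two ends of the path at B3LYP-D3(BJ)/def2-SVP in the gas phase.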